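`Fc1ccccc1/[CH:9]=[CH:8]/[CH2:3][N:5]=[N+:7]=[N-:6]`

An azide group sits on the methylene carbon C3 and an ortho-fluorophenyl ring on the alkene carbon C9 in the reaction `Fc1ccccc1/[CH:9]=[CH:8]/[CH2:3][N:5]=[N+:7]=[N-:6]>>Fc1ccccc1[C@H:9]([N:6]=[N+:7]=[N-:5])[CH:8]=[CH2:3]`. The step drawn here, read from left to right, is a [3,3]-sigmatropic shift of an allylic azide (Winstein rearrangement). In the reactant, C3 carries two hydrogens and N5, C8 carries one hydrogen, and C9 carries one hydrogen and the aryl ring, whose fluorine stands on the ring carbon next to the one joined to C9. The C8-C9 double bond is drawn trans, with C3 and the aryl ring on opposite sides. Within the azide, N5 is joined to C3, N7 is the central nitrogen with a formal positive charge, and N6 is the terminal nitrogen with a formal negative charge. The reacting atoms make an open chain running N6, N7, N5, C3, C8, C9. The new bond N6-C9 forms between the two ends of that chain, and N5-C3 breaks. C3-C8 rises to a double bond and C8-C9 drops to a single bond. The product has a vinyl group made of C8 and C3; C9 is now a stereocentre bearing hydrogen, the aryl ring, C8 and N6, and the formal negative charge stands on N5, now the terminal nitrogen. In this class one molecule passes through the saddle point; its barriers here are measured from the reactant at its lowest located minimum, at B3LYP-D3(BJ)/def2-SVP, gas phase, on that level's own geometries and harmonic frequencies. Zero-point energy is what a molecule's vibrations keep at absolute zero; a barrier takes in its change from starting point to saddle point. For this step the calculation gives 25.3 kcal/mol in electronic energy and 24.0 kcal/mol with zero-point energy: its correction is -1.3 kcal/mol. Counted over 71 of the class's steps, the correction has a median of -1.4 kcal/mol; the middle four fifths reach from -1.6 kcal/mol to -1.1 kcal/mol; the step told here lies inside that range. An estimate for a further step of the class: its electronic barrier with 1.4 kcal/mol taken off, give or take 0.3 kcal/mol; at least four counted steps in five bear that out. The rule's answer for this step is 23.9 kcal/mol, the calculated barrier 24.0 kcal/mol; they part by 0.1 kcal/mol: inside the margin.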